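Bonds to make and break in `C[SiH:2](C)[O:7]/[C:1](C(F)(F)F)=[CH:3]\[C:4](c1ccccn1)=[O:8]>>C[SiH:2](C)[O:8]/[C:4](c1ccccn1)=[CH:3]\[C:1](C(F)(F)F)=[O:7]`: O8-Si2 forms, O7-Si2 breaks. As drawn, from left to right, this step is a 1,5-shift of a silyl group between the two oxygens of a silyl enol ether of a 1,3-dicarbonyl compound.

Reading the drawing: Si2 carries two methyl groups and one hydrogen. C1 holds O7 and the trifluoromethyl group, C4 holds O8 and the pyridine ring, and C3 links the two. With the silyl group on O8, the drawn double bonds change places: C3-C1 drops to a single bond, C4-C3 rises to a double bond, C1-O7 rises to a double bond and O8-C4 drops to a single bond.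

The saddle point and the minima on both sides were optimised at B3LYP-D3(BJ)/def2-SVP, and every other level here is a single point on those geometries. Open questions: how high is the barrier for the silyl group to cross from O7 to O8, and how far does that number differ from level to level? And how do the two silyl enol ethers compare in energy at each level?

Barriers are counted from the reactant at its lowest located minimum; unless something else is named they are given in electronic energy, in the gas phase, at B3LYP-D3(BJ)/def2-SVP. For the crossing from O7 to O8, the calculation has a barrier in electronic energy above the reactant at its lowest located minimum at B3LYP-D3(BJ)/def2-SVP in the gas phase that comes to 9.3 kcal/mol. Changing only the basis set gives a barrier in electronic energy above the reactant at its lowest located minimum at B3LYP-D3(BJ)/def2-TZVP//B3LYP-D3(BJ)/def2-SVP in the gas phase that comes to 9.9 kcal/mol. Changing the functional on that basis set brings a barrier in electronic energy above the reactant at its lowest located minimum at ωB97M-V/def2-TZVP//B3LYP-D3(BJ)/def2-SVP in the gas phase that comes to 9.7 kcal/mol. The remaining level, with another functional and another basis set, comes out with a barrier in electronic energy above the reactant at its lowest located minimum at M06-2X/6-31G(d)//B3LYP-D3(BJ)/def2-SVP in the gas phase that comes to 10.7 kcal/mol.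

Now the reaction energies, levels in the same order. For the step as drawn, the geometry's own level has a reaction energy in electronic energy between the separate, relaxed molecules of the two sides at B3LYP-D3(BJ)/def2-SVP in the gas phase that comes to 1.1 kcal/mol. The change of basis set gives a reaction energy in electronic energy between the separate, relaxed molecules of the two sides at B3LYP-D3(BJ)/def2-TZVP//B3LYP-D3(BJ)/def2-SVP in the gas phase that comes to 0.6 kcal/mol. The second functional on that basis set brings a reaction energy in electronic energy between the separate, relaxed molecules of the two sides at ωB97M-V/def2-TZVP//B3LYP-D3(BJ)/def2-SVP in the gas phase that comes to 1.8 kcal/mol. The remaining level comes out with a reaction energy in electronic energy between the separate, relaxed molecules of the two sides at M06-2X/6-31G(d)//B3LYP-D3(BJ)/def2-SVP in the gas phase that comes to 2.7 kcal/mol.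

Next the shifts in the barrier, again in that order. For the change of basis set alone, set against B3LYP-D3(BJ)/def2-SVP, B3LYP-D3(BJ)/def2-TZVP//B3LYP-D3(BJ)/def2-SVP moves the barrier, counted from the reactant at its lowest located minimum, by 0.6 kcal/mol, which counts as about the same, both in electronic energy in the gas phase. For the second functional, set against B3LYP-D3(BJ)/def2-SVP, ωB97M-V/def2-TZVP//B3LYP-D3(BJ)/def2-SVP moves the barrier, counted from the reactant at its lowest located minimum, by 0.4 kcal/mol, which counts as about the same, both in electronic energy in the gas phase. And for the remaining level, set against B3LYP-D3(BJ)/def2-SVP, M06-2X/6-31G(d)//B3LYP-D3(BJ)/def2-SVP raises the barrier, counted from the reactant at its lowest located minimum, by 1.4 kcal/mol, both in electronic energy in the gas phase.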